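Bonds to account for in `COc1ccc([C:1](=O)[O:2]/[CH:3]=[CH:5]\[CH:8]=[N:7]\C)cc1>>COc1ccc([C:1](=O)[N:7](C)/[CH:8]=[CH:5]\[CH:3]=[O:2])cc1`: N7-C1 has to be made and O2-C1 has to be broken. As drawn, from left to right, this step is a 1,5-shift of an acyl group from oxygen to nitrogen.

Start with the reactant, an enol ester at one end and an imine at the other. C1 is the ester carbonyl carbon, and besides its carbonyl oxygen and O2 it carries a para-methoxyphenyl ring. O2 links C1 to a chain of three carbons, C3, C5 and C8, each with one hydrogen. C3 and C5 share the double bond of the enol part, C5 and C8 a single bond, and C8 and N7 the double bond of the imine. N7 carries a methyl group and no hydrogen.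

Now the product, read along the same atoms. C1 passes from O2 to N7, which makes N7 an amide nitrogen with three carbon neighbours: C1, C8 and the methyl carbon. O2 is now the oxygen of an aldehyde, as C3-O2 rises to a double bond. C5-C3 drops to a single bond. C8-C5 rises to a double bond. N7-C8 drops to a single bond. Both sides are neutral, with no formal charge drawn on any atom.

All barriers rest on electronic energies from B3LYP-D3(BJ)/def2-SVP; as its zero a barrier has the reactant at its lowest located minimum; no structure was relaxed in a solvent model: each such model acts on the gas-phase geometries as they are. From the gas phase to a conductor-like polarizable continuum model of acetonitrile this step's barrier goes from 13.1 kcal/mol to 10.2 kcal/mol: a change of -2.9 kcal/mol. In the class as counted, 155 steps, the median of the shifts is -1.8 kcal/mol, and -2.9 kcal/mol to -0.5 kcal/mol is the span of eight in ten; this step, itself counted, lies at the lower edge of that span. Turning to a further step of this class, the estimate of the barrier in the conductor-like model of acetonitrile is the value in the gas phase less 1.8 kcal/mol, in most cases within 1.3 kcal/mol (so far does the span reach from its median); no error of a continuum model is in that margin, only the spread of the shift; the margin of this class is larger than half of its median shift (1.3 kcal/mol against 1.8 kcal/mol): in eight of ten counted steps the barrier shifts the same way, by -2.9 kcal/mol at one end and -0.5 kcal/mol at the other. For the step at hand, 13.1 kcal/mol less 1.8 kcal/mol gives 11.3 kcal/mol; the calculation in the conductor-like model of acetonitrile gives 10.2 kcal/mol; the two lie 1.1 kcal/mol apart, inside the margin; had nothing been taken off, 2.9 kcal/mol would lie between the two.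

How often such an estimate holds was counted on some computed cases of the class; for further cases it may hold less often.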